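What happens when this substrate meets the cyclopentadiene? Good question; let us begin with the drawing itself: `[C@H]12[C@H](C(=O)C(=C[C@H]1O)COC(=O)/[CH:1]=[CH:9]/C)O[C@@]([C@](O2)(OC)C)(OC)C.[CH:5]1[CH:8]=[CH:3]C[CH:4]=1>>CO[C@@]1(C)O[C@@H]2[C@H](O)C=C(COC(=O)[C@@H:1]3[C@@H:9](C)[C@@H:3]4[CH:8]=[CH:5][C@H:4]3C4)C([C@@H]2O[C@@]1(OC)C)=O`

Look at the atoms that carry labels. In the substrate, C1 and C9 are joined by a double bond. C1 bears a hydrogen and the ester carbonyl carbon, and C9 bears a hydrogen and a methyl group. The ester oxygen is joined through a methylene group to an alkene carbon of a six-membered ring, and a ketone carbonyl stands next to that alkene carbon. The ring also carries a hydroxyl group and is fused to a second ring with two methoxy groups. None of these ring substituents stands on C1 or C9.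

In the cyclopentadiene, C3-C8 and C5-C4 are the double bonds, and C8-C5 is the single bond between them. C3 and C4 are both bonded to the ring's methylene carbon.

Now compare the two sides of the drawing. C9-C3 forms, and C1-C4 forms. C9-C1, C3-C8 and C5-C4 each drop to a single bond, and C8-C5 rises to a double bond.

The reaction is a Diels-Alder reaction. The geometries and energies are those of OrbMol v2, which is a neural network potential. The potential imitates ωB97M-V with def2-TZVPD. A small network trained on similar steps at the potential's target DFT level corrected both geometries and energies.

That leaves open questions. Which is the shorter of the forming contacts at the transition state, the one to the methyl-bearing C9 or the one to the ester-bearing C1? C1-C4 at the saddle, 2.31 Å, is longer than C9-C3, 2.10 Å. For comparison, the product has C9-C3 of length 1.56 Å at the product end and a C1-C4 distance of 1.57 Å at the path's product end.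

Next, what do the bonds look like at that same structure? Here, GFN2-xTB supplied both the charges and the Wiberg bond orders. The forming contacts carry a C9-C3 bond order of 0.40 in the transition structure and a C1-C4 bond order of 0.26. The substrate's alkene unit has a C9-C1 bond order of 1.43. The cyclopentadiene ring has a C3-C8 bond order of 1.43, a C8-C5 bond order of 1.40 and a C5-C4 bond order of 1.50.

Which partner gives electrons? The cyclopentadiene has given up electron density at the saddle point, and the substrate has taken up electron density at the transition state.

Now for the energies.

The zero is the complex of the two partners, in gas-phase electronic energy.

How high is the climb? The calculation gives a barrier that comes to 22.3 kcal/mol. The barrier is counted from a single arrangement and conformer of the partners, and a lower one is not ruled out.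

And where does the step finish? The computed step has a -19.6 kcal/mol reaction energy from one end of the path to the other. The carbonyl group on the alkene lies under the diene (endo), and the other approach is not told here.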